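What barrier does the step `C[C:3](O)=[O:6].C=[CH:2][O:4]N>>C=[CH:2][O:6][C:3](C)(O)[O:4]N` have, and by how much does that number differ from one level of theory to another?

Two bonds have to be made, C3-O4 and O6-C2, and one has to be broken, C2-O4, while C3-O6 drops to a single bond. In `C[C:3](O)=[O:6]`, C3 carries the methyl group and a hydroxyl group and is doubly bonded to O6. In `C=[CH:2][O:4]N`, C2 carries a methylene end and is bonded to O4, and O4 in turn carries the nitrogen. The product `C=[CH:2][O:6][C:3](C)(O)[O:4]N` has C3 bonded to the methyl group, the hydroxyl group, O4 and O6, and O6 now links C3 to C2. So O4 leaves C2 for C3, and O6 takes its place on C2. At the saddle point, C2, O4, C3 and O6 form a ring of four atoms.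

The saddle point and the minima on both sides were optimised at B3LYP-D3(BJ)/def2-SVP in the gas phase, and every other level here is a single point on those geometries. Two questions are open. How high is the saddle point at the level of the geometry itself? And what does each of the other levels give for the same structures?

Unless something else is named, an energy here is an electronic energy at B3LYP-D3(BJ)/def2-SVP in the gas phase, and a barrier is counted from the separated molecules. For this four-membered arrangement of reacting atoms, the calculation gives a barrier of 60.4 kcal/mol in electronic energy above the separated molecules at B3LYP-D3(BJ)/def2-SVP in the gas phase.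

The next level to take, applied to the same geometries, yields a barrier of 65.4 kcal/mol in electronic energy above the separated molecules at B3LYP/def2-SVP//B3LYP-D3(BJ)/def2-SVP in the gas phase. Going from B3LYP-D3(BJ)/def2-SVP to B3LYP/def2-SVP//B3LYP-D3(BJ)/def2-SVP, in electronic energy in the gas phase, raises the barrier, counted from the separated molecules, by 5.1 kcal/mol.

Two levels remain, and each is again a single point on the structures already in hand. Taking them one functional after the other, the first of the pair returns a barrier of 63.9 kcal/mol in electronic energy above the separated molecules at M06-2X/def2-TZVP//B3LYP-D3(BJ)/def2-SVP in the gas phase. Going from B3LYP-D3(BJ)/def2-SVP to M06-2X/def2-TZVP//B3LYP-D3(BJ)/def2-SVP, in electronic energy in the gas phase, raises the barrier, counted from the separated molecules, by 3.6 kcal/mol.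

The second of the pair assigns the step a barrier of 62.6 kcal/mol in electronic energy above the separated molecules at ωB97M-V/def2-TZVP//B3LYP-D3(BJ)/def2-SVP in the gas phase. Going from B3LYP-D3(BJ)/def2-SVP to ωB97M-V/def2-TZVP//B3LYP-D3(BJ)/def2-SVP, in electronic energy in the gas phase, raises the barrier, counted from the separated molecules, by 2.2 kcal/mol.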